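`C[C:6](=O)[C@:8]1(C)[CH:9]=[CH:4][C:7](c2ccccn2)=[CH:1]1>>C[C:6](=O)[C@H:9]1[C:8](C)=[CH:1][C:7](c2ccccn2)=[CH:4]1`

`C[C:6](=O)[C@@:8]1(C)[CH:9]=[CH:4][C:7](C)=[CH:1]1>>C[C:6](=O)[C@@H:9]1[C:8](C)=[CH:1][C:7](C)=[CH:4]1`

The two reactions shown share their class: either one, taken from left to right as drawn, is a [1,5]-sigmatropic shift of an acyl group around a cyclopentadiene ring.

Common to the 2-pyridyl member and the methyl member: a five-membered carbon ring with two ring double bonds, one acetyl group and one methyl group on the ring, on both sides of the arrow. Each side is a single molecule, and the two sides of a reaction are isomers. Left-hand side, both members: the acetyl carbon C6 is bonded to C8, the ring carbon that also carries the methyl group, which makes C8 a quaternary carbon. Right-hand side, both members: C6 is bonded to C9, a ring carbon that carries a hydrogen, and C8 is now a double-bonded ring carbon. Bond changes, told once for both: C6-C9 forms and C6-C8 breaks. In the ring, C8-C1 rises to a double bond, C4-C7 rises to a double bond, C9-C4 drops to a single bond and C7-C1 drops to a single bond.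

The one changed group stands on C7: a 2-pyridyl group in the 2-pyridyl member, drawn first, joined through the pyridine carbon next to nitrogen, and a methyl group in the methyl member. On the left-hand side, C7 has its double bond to C1; on the right-hand side, to C4. The group is therefore on an atom with two changing ring bonds on each side. Towards the acetyl shift, C1 stands between C7 and C8, and C4 stands between C7 and C9.

Two reaction energies within 1.0 kcal/mol of each other are too close to call; otherwise the more negative one is named as the lower; what is compared throughout is the electronic reaction energy in the gas phase; either member's reaction energy is a difference between the reactant and the product, each at its lowest located minimum: right-hand side less left-hand side; structures are not part of the comparison: reactants and products are those optimised at B3LYP-D3(BJ)/def2-SVP for both levels.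

The 2-pyridyl member has a reaction energy of -3.1 kcal/mol at B3LYP/def2-SVP, the methyl member one of -2.7 kcal/mol: too close to call, the difference being 0.4 kcal/mol.

The reaction energies at B3LYP-D3(BJ)/def2-SVP are -2.5 kcal/mol (the 2-pyridyl member) and -1.3 kcal/mol (the methyl member), so that the 2-pyridyl member lies 1.2 kcal/mol lower.

The difference, the methyl member's reaction energy less the 2-pyridyl member's, is itself a reaction energy: that of a formal exchange, the methyl member's reaction run forwards and the 2-pyridyl member's run backwards.

The shifts from B3LYP/def2-SVP to B3LYP-D3(BJ)/def2-SVP are +0.6 kcal/mol (the 2-pyridyl member) and +1.4 kcal/mol (the methyl member); the difference between the two changes by 0.8 kcal/mol, from +0.4 kcal/mol to +1.2 kcal/mol.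

For 155 counted pairs from 129 reactions of the class, the median shift of a reaction energy is 0.9 kcal/mol in size, the median change of a difference 0.3 kcal/mol; eight in ten differences change by 0.8 kcal/mol or less; 77 pairs can be ranked at B3LYP/def2-SVP, and at B3LYP-D3(BJ)/def2-SVP the ranking is unchanged in 66, reversed in none and lost, as too close, in 11; the pairs counted for the class include this pair.

If a pair is a new one of this class, the difference at B3LYP/def2-SVP serves as the estimate at B3LYP-D3(BJ)/def2-SVP, to within 0.8 kcal/mol eight times out of ten; in 66 of the 77 ranked pairs the lower member stays the same; a difference changes by 0.3 kcal/mol in the median, a reaction energy on its own shifts by 0.9 kcal/mol: at least twice as much; the counts compare one setting with the other and give no verdict on either level.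

This pair: a change of 0.8 kcal/mol in the difference, within the 0.8 kcal/mol that covers eight pairs in ten; and a ranking is possible at B3LYP-D3(BJ)/def2-SVP (the 2-pyridyl member lower) but not at B3LYP/def2-SVP.

How often such an estimate holds was counted on some computed cases of the class; for further cases it may hold less often.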